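`C[C:8](=[O:3])/[CH:1]=[CH:9]\[O:7][CH:2]=O>>C/[C:8]([O:3][CH:2]=O)=[CH:1]/[CH:9]=[O:7]`

`C[C:8](=[O:3])/[CH:1]=[CH:9]\[O:7][C:2](=O)c1ncco1>>C/[C:8]([O:3][C:2](=O)c1ncco1)=[CH:1]/[CH:9]=[O:7]`

Each of the two reactions drawn here, read from left to right, is a 1,5-shift of an acyl group between the two oxygens of an enol ester of a 1,3-dicarbonyl compound.

What stays the same in the hydrogen member and the oxazol-2-yl member is the backbone: a methyl ketone, with C8 as its carbonyl carbon and O3 as its carbonyl oxygen, joined through C1 to C9, with a double bond between C1 and C9. C9 carries O7, and O7 carries the acyl carbon C2, which has a carbonyl oxygen of its own. In both reactions one bond forms and one breaks: O3-C2 forms and O7-C2 breaks. The chain between the two oxygens rearranges as drawn: C8-C1 rises to a double bond, C9-O7 rises to a double bond, O3-C8 drops to a single bond and C1-C9 drops to a single bond. The one group that is changed sits directly on C2, the atom that gains one bond to oxygen and loses another: the hydrogen member has a hydrogen there, the oxazol-2-yl member an oxazol-2-yl group. That group is a ring of five atoms, in which the carbon carrying the outside bond stands between a nitrogen and an oxygen. Each product is again an enol ester: O3 now holds the acyl group and stays on C8, which keeps its methyl group, and C9 with O7 has become an aldehyde.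

The energies at both levels rest on the geometries optimised at B3LYP-D3(BJ)/def2-SVP; every barrier below is an electronic energy in the gas phase; gaps of 1.0 kcal/mol or less are left uncalled; the zero of both barriers is the reactant at its lowest located minimum.

At M06-2X/def2-TZVP the calculation gives 18.1 kcal/mol for the hydrogen member and 22.3 kcal/mol for the oxazol-2-yl member: the hydrogen member has the lower barrier, by 4.2 kcal/mol.

For the hydrogen member the barrier at ωB97M-V/def2-TZVP is 15.9 kcal/mol, for the oxazol-2-yl member it is 19.3 kcal/mol: the two lie 3.4 kcal/mol apart, and the hydrogen member has the lower barrier.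

From M06-2X/def2-TZVP to ωB97M-V/def2-TZVP the hydrogen member's barrier moves by -2.2 kcal/mol and the oxazol-2-yl member's by -3.0 kcal/mol; taken as the oxazol-2-yl member's barrier less the hydrogen member's, the gap is +4.2 kcal/mol at M06-2X/def2-TZVP and +3.4 kcal/mol at ωB97M-V/def2-TZVP, a move of 0.8 kcal/mol.

Taking the counted pairs of the class together, 311 pairs of 235 reactions, a gap moves by 0.2 kcal/mol in the median where a barrier moves by 2.3 kcal/mol (sizes alone), and by 0.4 kcal/mol or less in eight pairs of ten; the order that is called at M06-2X/def2-TZVP, in 170 pairs, stands at ωB97M-V/def2-TZVP in 158, is turned round in none and is too close to call in 12; this pair is among those counted.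

If a further pair of this class is in question, what the gap is at M06-2X/def2-TZVP serves as the estimate at ωB97M-V/def2-TZVP, and eight of ten stay within 0.4 kcal/mol of that; the barriers themselves move at least twice as far: 2.3 kcal/mol in the median against 0.2 kcal/mol; what is counted is what the change of level does to a pair's gap, not the error of either level.

With 0.8 kcal/mol, the move of this pair's gap lies beyond the allowance of 0.4 kcal/mol; the pair's order holds: the hydrogen member has the lower barrier at M06-2X/def2-TZVP and at ωB97M-V/def2-TZVP.

How often such an estimate holds was counted on some computed cases of the class; for further cases it may hold less often.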